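What is the barrier of the step `O=C[NH:2][C:3](=O)[CH3:7]>>[CH4:7].O=C[N:2]=[C:3]=O` at each of two levels of theory, where does this step stand in its class, and what allowance does a next step of that class call for?

The bonds to be made and broken are these: C7-H2 forms, N2-H2 breaks and C7-C3 breaks, and C3-N2 rises to a double bond in the same step. By its class are meant the steps of two public data sets, computed anew, that share its pattern of bonds formed, broken and changed in order between the same elements.

The reactant, `[CH3:7][C:3](=O)[NH:2]C=O`, is an open-chain imide: the nitrogen N2 stands between two carbonyl carbons and carries the hydrogen H2. One of these carbons is C3, which bears a double-bonded oxygen and the methyl carbon C7. The other is the carbon of a formyl group, which bears its own hydrogen and a double-bonded oxygen; it stays on N2 from one side of the equation to the other, and none of its bonds stands among those that change. C7 carries three hydrogens, and C7-C3 is its one bond to a heavier atom. H2 and C7 are unbonded in the reactant: they stand on the neighbouring atoms N2 and C3, which are joined by a single bond. No ring is drawn in the reactant, and no atom carries a formal charge.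

At the saddle point the reacting atoms N2, H2, C7 and C3 form a ring of four atoms. One molecule gives two: methane, `C`, whose fourth hydrogen is H2, and formyl isocyanate, `O=[C:3]=[N:2]C=O`, in which C3 bears N2 and its oxygen, each by a double bond, and N2 bears C3 and the formyl carbon.

Barriers from the minimum at the reactant end of the path, in electronic energy, in the gas phase, on geometries optimised at B3LYP-D3(BJ)/def2-SVP. The barrier of this step: 89.0 kcal/mol at M06-2X/def2-TZVP; 88.9 kcal/mol at ωB97M-V/def2-TZVP; the move, -0.1 kcal/mol. In its class, 175 steps computed alike, the same change comes to -0.5 kcal/mol in the median and to between -2.0 kcal/mol and +0.7 kcal/mol in eight of ten: this step lies inside that span. The class's median move, -0.5 kcal/mol, is small: what counts on a next step of this class computed alike is the allowance: the barrier at M06-2X/def2-TZVP with the median added came within 1.5 kcal/mol of the barrier at ωB97M-V/def2-TZVP in eight of ten or more of these steps. For this step too the sum came within the allowance: 88.5 kcal/mol, 0.4 kcal/mol from its barrier at ωB97M-V/def2-TZVP; taken as it is, the barrier at M06-2X/def2-TZVP misses that at ωB97M-V/def2-TZVP by 0.1 kcal/mol; this step is one of the 175 steps counted.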